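Look at which groups sit on the reacting atoms, and at what stands next to them, in this reaction: `c1ccc(Oc2cccc[c:1]2[N+:3]#[C-:2])cc1>>c1ccc(Oc2cccc[c:1]2[C:2]#[N:3])cc1`. You can follow each atom by its label. What is C1? It is a carbon of a benzene ring, and it carries no hydrogen. On the left of the arrow its substituent is the isocyano group, bound through N3, with C2 as the terminal carbon. What stands next to C1? The neighbouring ring carbon bears an oxygen, and that oxygen links the ring to an unsubstituted phenyl ring. Both rings are six-membered as drawn, so the molecule is a diaryl ether with an isocyano group ortho to the oxygen. As drawn, N3 bears a formal plus charge, C2 bears a formal minus charge, and a triple bond joins the two atoms.

Now look across the arrow. What has changed in the connectivity? The ring carbon C1 holds C2, and N3 is the terminal atom, with no bond to the ring. The isocyano group has become a cyano group, and the formal charges are gone. The triple bond between C2 and N3 is drawn on both sides. How many bonds change? Two: C1-C2 forms and C1-N3 breaks. The oxygen, both rings and all the hydrogens keep their bonds. Where does the cyano group stand in the product? It stands on C1, next to the carbon that bears the oxygen, so the two-atom unit sits on the same ring carbon on both sides of the arrow, turned end for end. What does this exchange of partners at C1 cost?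

No structure was relaxed in a solvent: each number there rests on single points at the gas-phase geometries and is set against the gas phase; energies are electronic, at B3LYP-D3(BJ)/def2-SVP, the barrier counted from the minimum at the reactant end of the path; 0.5 kcal/mol or less counts as about the same. The calculation assigns this step a barrier of 41.0 kcal/mol in the gas phase. The conductor-like model raises the barrier by 0.1 kcal/mol in acetonitrile and raises it by 0.1 kcal/mol in toluene: both count as about the same as in the gas phase. SMD lowers the barrier by 0.6 kcal/mol in acetonitrile and lowers it by 0.3 kcal/mol in toluene: the second counts as about the same as in the gas phase. Between the conductor-like model and SMD the barrier differs most for acetonitrile: by 0.7 kcal/mol, SMD's being the lower. Charges are IAO charges. The labelled atoms are C1, the ring carbon next to the carbon that bears the oxygen, C2, the terminal carbon of the isocyano group, and N3, the nitrogen of that group; at these atoms C1-C2 forms and C1-N3 breaks. Signs aside, the labelled atoms bear about as much charge at the transition state as at the reactant end of the path. Take 100 steps computed alike whose labelled atoms bear about as much charge, signs aside, at the transition state: acetonitrile in the conductor-like model lowers the barrier in 54 of them, leaves it about the same in 33 and raises it in 13; this step is among the 33 with about the same barrier; in SMD acetonitrile lowers this step's barrier.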